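On seeing `[NH+:5]1([C@]([O-:7])(OCC(F)(F)F)[C@@H]2CSC(N2C(C)=O)=O)CCCC1.[O:10]=[c:8]1cccc[nH:9]1>>C(CO[C@@]([N:5]1CCCC1)([C@@H]1CSC(N1C(C)=O)=O)[OH:7])(F)(F)F.[c:8]1([n:9]cccc1)[OH:10]`, the forecaster reasoned that the charges of the adduct would be poorly stabilised with nothing to screen them. The change drawn is a proton relay by way of 2-pyridone that turns a zwitterionic tetrahedral adduct into the neutral one. What has to be known before any estimate? Which atoms change partners. In the substrate `[O-:7][C@@]([NH+:5]1CCCC1)(OCC(F)(F)F)[C@H]1N(C(=O)SC1)C(=O)C` the negative charge is on O7 and the positive charge on N5, which carries H5, and both atoms are bonded to one carbon. In the pyridone `c1ccc[nH:9][c:8]1=[O:10]` H9 is bonded to N9, and O10 is bonded to C8. The products are `[C@@](OCC(F)(F)F)([C@@H]1CSC(N1C(C)=O)=O)([OH:7])[N:5]1CCCC1` and `c1c[n:9][c:8]([OH:10])cc1`, both uncharged. O7-H9 and H5-O10 form; N5-H5 and N9-H9 break.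

How high should the barrier be? The forecaster reasoned that removing the charge separation would provide a large driving force. The cost of tautomerising the pyridone should offset only part of it. It thought the alkoxide oxygen an exceptionally strong base. Short contacts in the reactants should leave little heavy-atom motion to be done. The forecaster inferred a figure for the barrier from these points.

And how far should each proton have moved at the saddle point? The forecaster argued that O7 would be the most powerful base present, so H9 should move first. O7-H9 should be almost formed at the saddle point. The pyridone would then resemble its anion, and that should make O10 basic enough to pull H5 from N5. The barrier top was thought to lie at H5 moving between N5 and O10. N5-H5 should be clearly stretched there, short of complete transfer.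

Each of these claims needs a number. The coordinates and energies come from a neural network potential, OrbMol v2. Barriers count from the reactant-side minimum, in gas-phase electronic energy, where nothing else is named; at the start of the path the molecules form a single complex. What, then, is the height of the step? The climb comes out as a 6.5 kcal/mol barrier. The blind guess of 2.0 kcal/mol for the barrier lies 4.5 kcal/mol under the calculated value. The barrier comes from one starting conformer.

What is the length of O7-H9? The calculation gives O7-H9 at 1.00 Å at the path's end and O7-H9 at 1.10 Å at the transition state. The forecast of 1.08 Å for O7-H9 is 0.02 Å shorter than the calculated value.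

What has to be known about the other bond at H9? The optimised structures show N9-H9 of length 1.05 Å at the path's reactant end and N9-H9 at 1.43 Å in the transition state. And the bond that O10 makes to H5? Here the computed geometries have H5-O10 at 1.00 Å at the end of the path and H5-O10 at 1.42 Å at the transition state.

Lengths are one measure, and a sceptic asks for a second. The Wiberg bond orders are those of GFN2-xTB. For the two bonds at H9 the saddle point carries a bond order of 0.57 for O7-H9 at the saddle point and a bond order of 0.29 for N9-H9. For the two bonds at H5 the same structure carries a bond order of 0.65 for N5-H5 and a bond order of 0.24 for H5-O10. In the pyridone, the bond between C8 and O10 comes in with a bond order of 1.37 for O10-C8.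

One length remains open: what of the bond at N5? The calculation places N5-H5 at 1.04 Å at the start of the path and N5-H5 at 1.12 Å in the transition state. The guess of 1.25 Å for N5-H5 is 0.13 Å longer than the calculated value. The potential approximates ωB97M-V with def2-TZVPD. To agree with DFT on steps of this kind, the energy of the saddle point was lowered by three tenths of a kcal/mol.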